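`O=[C:7]1[CH:8]=[C:5](c2ncco2)[C@@H:3]1F`

How do the bonds C7-C3, C7-C8, C5-C3 and C8-C5 change in `O=[C:7]1[CH:8]=[C:5](c2ncco2)[C@@H:3]1F>>O=[C:7]=[CH:8]/[C:5](c1ncco1)=[CH:3]/F`?

As drawn, from left to right, this step is an electrocyclic ring opening of a cyclobutenone to a vinylketene.

Start with the one bond that breaks, C7-C3. Its two atoms are neighbours in the four-membered ring of the reactant, and the ring runs C7, C8, C5, C3 and back to C7. Look at each of those atoms in turn. C7 is the carbonyl carbon of the ring ketone: it bears an oxygen by a double bond outside the ring, and its ring neighbours are C8 and C3. C8 bears one hydrogen and is joined to C5 by the double bond of the ring. C5 bears no hydrogen. Its substituent is an oxazole ring, attached through the carbon that lies between the nitrogen and the oxygen of that five-membered ring. C3 is the saturated carbon of the four-membered ring, a stereocentre drawn with a defined configuration, and it bears one hydrogen and one fluorine.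

Now the other three bonds of the ring. Each of them keeps its two atoms and changes its order, and no pair of atoms that stood apart in the reactant becomes bonded. C7-C8 rises to a double bond. C5-C3 rises to a double bond. C8-C5 drops to a single bond.

The product is an open chain with no four-membered ring. Its new feature at one end is the ketene unit: C7 now bears two double bonds, one to oxygen and one to C8. At the other end, C3 is now an alkene carbon bearing its hydrogen and fluorine, in a double bond drawn with a defined geometry. The oxazole ring stands on C5, as it did in the reactant.

B3LYP-D3(BJ)/def2-SVP for energies, geometries and harmonic frequencies alike, an ideal gas at 298.15 K and 1 atm; in this class one molecule passes through the saddle point, and barriers count from the reactant at its lowest located minimum.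

Added here are the changes in zero-point energy and thermal enthalpy and the entropy term, which is minus the temperature times the change in entropy.

In electronic energy 22.3 kcal/mol, in free energy 20.6 kcal/mol: this reaction's correction comes to -1.7 kcal/mol.

Four in five of 606 counted reactions of the class show a correction from -2.4 kcal/mol to -1.3 kcal/mol, median -1.8 kcal/mol; here it lies inside that range.

For a further reaction of the class: its electronic barrier less 1.8 kcal/mol, margin 0.6 kcal/mol: enough in at least four of five counted reactions.

For this reaction the median correction gives 20.5 kcal/mol, the computed barrier 20.6 kcal/mol: a gap of 0.1 kcal/mol, inside the margin.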